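The ring in which the bonds change holds five atoms at the saddle point of `[CH:8]#[N+:4][NH-:9].C[C:1]#[C:2]C1CCC1>>C[c:1]1[nH:9][n:4][cH:8][c:2]1C1CCC1`: C8, N4, N9, C1 and C2. The step drawn here, read from left to right, is a 1,3-dipolar cycloaddition of a nitrile imine to an alkyne.

What can the drawing alone tell a doubter? In `[CH:8]#[N+:4][NH-:9]`, C8 carries one hydrogen and is triply bonded to N4, which bears the positive charge, while N9 bears a hydrogen and the negative charge. In `C[C:1]#[C:2]C1CCC1`, a triple bond joins C1 and C2; C1 carries the methyl group and C2 the cyclobutyl group. The product `C[c:1]1[nH:9][n:4][cH:8][c:2]1C1CCC1` has a five-membered ring, with the methyl group on C1 and the cyclobutyl group on C2. Two new bonds close that ring: C8-C2 and N9-C1.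

None of this gives a height for the barrier, and any height belongs to a level. So the first thing to ask is where the structures come from. The saddle point and the minima on both sides were optimised at B3LYP-D3(BJ)/def2-SVP, and every other level here is a single point on those structures. What, then, has to be known? Does the barrier depend on the level at which it is read? In which direction does each level shift it, and by how much? Unless something else is named, barriers are counted from the separated molecules and given in electronic energy, in the gas phase, at B3LYP-D3(BJ)/def2-SVP.

Begin with the two levels that share a basis set. As computed, in electronic energy in the gas phase, the change from B3LYP-D3(BJ)/def2-SVP to B3LYP/6-31G(d)//B3LYP-D3(BJ)/def2-SVP raises the barrier, counted from the separated molecules, by 4.4 kcal/mol. Is the shift of the same size at the other level on that basis set? In the calculation, in electronic energy in the gas phase, the change from B3LYP-D3(BJ)/def2-SVP to M06-2X/6-31G(d)//B3LYP-D3(BJ)/def2-SVP raises the barrier, counted from the separated molecules, by 1.3 kcal/mol.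

Three levels remain, and they share a basis set of their own. Here the sceptic asks about each one separately. As computed, in electronic energy in the gas phase, the change from B3LYP-D3(BJ)/def2-SVP to PBE0-D3(BJ)/def2-TZVP//B3LYP-D3(BJ)/def2-SVP raises the barrier, counted from the separated molecules, by 1.3 kcal/mol. The second of the three needs its own check. In the calculation, in electronic energy in the gas phase, the change from B3LYP-D3(BJ)/def2-SVP to ωB97M-V/def2-TZVP//B3LYP-D3(BJ)/def2-SVP raises the barrier, counted from the separated molecules, by 2.9 kcal/mol. One level is still open. Here too the answer comes from the calculation: in electronic energy in the gas phase, the change from B3LYP-D3(BJ)/def2-SVP to ωB97X-D/def2-TZVP//B3LYP-D3(BJ)/def2-SVP raises the barrier, counted from the separated molecules, by 4.9 kcal/mol.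

A shift alone leaves the height open, so what are the barriers themselves, in the same order? The optimised saddle point carries an 8.4 kcal/mol barrier above the separated molecules, in electronic energy at B3LYP-D3(BJ)/def2-SVP in the gas phase. The two single points on the shared basis set give a 12.8 kcal/mol barrier above the separated molecules, in electronic energy at B3LYP/6-31G(d)//B3LYP-D3(BJ)/def2-SVP in the gas phase and a 9.7 kcal/mol barrier above the separated molecules, in electronic energy at M06-2X/6-31G(d)//B3LYP-D3(BJ)/def2-SVP in the gas phase. The next two levels yield a 9.7 kcal/mol barrier above the separated molecules, in electronic energy at PBE0-D3(BJ)/def2-TZVP//B3LYP-D3(BJ)/def2-SVP in the gas phase and an 11.3 kcal/mol barrier above the separated molecules, in electronic energy at ωB97M-V/def2-TZVP//B3LYP-D3(BJ)/def2-SVP in the gas phase. The list closes with a 13.3 kcal/mol barrier above the separated molecules, in electronic energy at ωB97X-D/def2-TZVP//B3LYP-D3(BJ)/def2-SVP in the gas phase.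

The two ends of the step are a separate question: how far apart do they lie at each level? The calculation finds a reaction energy that comes to -106.1 kcal/mol between the separate, relaxed molecules of the two sides, in electronic energy at B3LYP-D3(BJ)/def2-SVP in the gas phase. The two levels that share a basis set yield a reaction energy that comes to -100.4 kcal/mol between the separate, relaxed molecules of the two sides, in electronic energy at B3LYP/6-31G(d)//B3LYP-D3(BJ)/def2-SVP in the gas phase and a reaction energy that comes to -112.2 kcal/mol between the separate, relaxed molecules of the two sides, in electronic energy at M06-2X/6-31G(d)//B3LYP-D3(BJ)/def2-SVP in the gas phase. Of the other three, the first two come out with a reaction energy that comes to -110.1 kcal/mol between the separate, relaxed molecules of the two sides, in electronic energy at PBE0-D3(BJ)/def2-TZVP//B3LYP-D3(BJ)/def2-SVP in the gas phase and a reaction energy that comes to -107.9 kcal/mol between the separate, relaxed molecules of the two sides, in electronic energy at ωB97M-V/def2-TZVP//B3LYP-D3(BJ)/def2-SVP in the gas phase. The list closes with a reaction energy that comes to -107.2 kcal/mol between the separate, relaxed molecules of the two sides, in electronic energy at ωB97X-D/def2-TZVP//B3LYP-D3(BJ)/def2-SVP in the gas phase.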